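`c1[c:1](c(=[O:6])n(CC(N[C@@H](C(=O)C(F)(F)F)C(C)C)=O)cc1)[NH:3][C:2]([C:8](=[O:7])N)=[O:5]`

The part that moves sits at C2-N3, the amide link that carries the pyridone ring on its nitrogen. `c1[c:1](c(=[O:6])n(CC(N[C@@H](C(=O)C(F)(F)F)C(C)C)=O)cc1)[NH:3][C:2]([C:8](=[O:7])N)=[O:5]` N3 holds the ring carbon C1 and H3, while C2 holds O5 and C8, and C8 belongs to the primary amide with O7. The ring oxygen O6 sits on the ring carbon beside C1, and the peptide-like chain with its trifluoromethyl ketone hangs from the ring nitrogen, away from the turning link. The motion is a rotation around the bond from carbon to nitrogen of an N-aryl amide. In the first minimum H3 stands on the side of O5, and in the second minimum C1 does. The source of both energies and geometries is OrbMol v2, a neural network potential.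

The forecaster took the start for the unusual cis-type amide, with the ring beside C8, and called the motion downhill. The end removed the clash between the ring and the other carbonyl, let H3 reach O7 while it still touched O6, gave O5 a favourable contact with the ring carbon-hydrogen next to C1, and lined the dipoles up better. The start kept the H3 to O6 contact and perhaps gained a weak bond from the terminal amino group to O6, but the forecaster judged the ring somewhat strained there. For the climb, the forecaster reasoned that the nitrogen-to-carbonyl conjugation had to break; the electron-poor oxalyl carbonyl strengthened it, the aryl group competed for the nitrogen lone pair and weakened it, and the planar hydrogen-bond network was lost as well. The forecaster placed the saddle by reckoning from the stable form and then allowing for the higher start. At that saddle, the forecaster pictured C2-N3 losing its double-bond character and stretching, with the nitrogen partly pyramidal.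

Barriers start from the first minimum, in gas-phase electronic energy, unless noted. The calculation gives a climb of 12.8 kcal/mol in electronic energy to the saddle point and a barrier of 12.4 kcal/mol in free energy at 298 K, low modes after Grimme. The path was followed from one starting conformer. For the barrier in electronic energy the forecast stood at 13.0 kcal/mol, 0.2 kcal/mol too high. The end lies 7.0 kcal/mol below the start in electronic energy. In free energy at 298 K, the end minus the start is -7.1 kcal/mol. On the end minus the start in electronic energy the forecaster offered -6.0 kcal/mol, which is 1.0 kcal/mol too high. The path also carries a return barrier of 19.8 kcal/mol in electronic energy.

Now look at the axis itself. C2-N3 runs from 1.36 Å through 1.42 Å at the saddle to 1.35 Å. On the axis at the saddle point the forecaster named 1.43 Å, which is 0.01 Å too long. The nitrogen has its own story to tell. In the first minimum the total of the bond angles around N3 is 356°, at the transition state about 335°, in the second minimum 360°. At the transition state both groups on N3 lean away from O5, one on each face of the carbonyl plane. The ring takes part as well. A turn about C1-N3 comes with the motion. Keep another route in mind for later work. Only one of the two ways over the top was calculated. The oxygens within reach of H3 are O7 on the oxalyl end and O6 on the pyridone ring. At the saddle point H3···O7 stands at 2.8 Å; it is 3.8 Å in the first minimum and 2.2 Å in the second minimum. In the first minimum the distance H3···O6 is 3.5 Å, at the saddle point 2.1 Å, in the second minimum 2.2 Å. The forecaster's guess that the start kept the H3 to O6 contact does not hold for this conformer. One last note on the numbers above. The potential was built to copy ωB97M-V in def2-TZVPD.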